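`C[CH:1]([OH:7])[C:8]1(C)C[O:9]1`

Both reactions share one skeleton: a carbinol carbon C1 bearing the hydroxyl oxygen O7, bonded to the ring carbon C8 of an epoxide whose oxygen is O9. In both, the three-membered ring is exchanged for a four-membered one, as `C[CH:1]([OH:7])[C:8]1(C)C[O:9]1>>C[CH:1]1[O:9]C[C:8]1(C)[OH:7]` shows for the hydrogen member and `C[C:1](C)([OH:7])[C:8]1(C)C[O:9]1>>C[C:1]1(C)[O:9]C[C:8]1(C)[OH:7]` for the methyl member. Two bonds form, C8-O7 and C1-O9. Two bonds break, C8-O9 and C1-O7. The two oxygen atoms thus swap their carbon partners, and the reacting atoms C1, O7, C8 and O9 make up a ring of four atoms at the saddle point.

The one change is the group on C1, hydrogen in `C[CH:1]([OH:7])[C:8]1(C)C[O:9]1` and methyl in `C[C:1](C)([OH:7])[C:8]1(C)C[O:9]1`. C1 is itself a reacting atom: it gives up O7 and takes on O9. How high is the barrier of such a four-membered exchange, and what does the extra methyl group do to it? On conventions, barriers are counted from the reactant as the data set optimised it on its own; unless something else is named they are given in electronic energy, in the gas phase, at B3LYP-D3/TZVP. The energies are the RGD1 data set's own, at B3LYP-D3/TZVP; the set assigned each saddle point to its reaction with a trained classifier and reports no path followed from any of them at a DFT level; bond orders and charges are ours, at B3LYP-D3(BJ)/def2-SVP on the data set's geometries. The calculation gives the effect of the substitution directly: from the hydrogen member to the methyl member the barrier in electronic energy at B3LYP-D3/TZVP in the gas phase (above the reactant as the data set optimised it on its own) goes up by 1.7 kcal/mol, from 66.5 kcal/mol to 68.2 kcal/mol.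

Next comes the picture at each saddle point, and here by bond order is meant the Wiberg bond order in the IAO basis, at B3LYP-D3(BJ)/def2-SVP on the data set's geometries. The varied group stands on C1. The bond to ask about is the new one at that carbon, C1-O9. How far has it changed in each member? According to the calculation, the share of its change in bond order that C1-O9 has made at the transition state of the methyl member, 17%, is smaller than that at the transition state of the hydrogen member, 25%. The other bond at C1 is C1-O7. In the hydrogen member the calculation finds that at the transition state of the hydrogen member, C1-O7 is further along than C1-O9, and at the transition state of the methyl member, C1-O7 is further along than C1-O9. The two bonds at C8 remain. For the epoxide bond, at the transition state of the hydrogen member, C1-O7 is less advanced than C8-O9, and C8-O9 is further along than C8-O7 at the transition state of the hydrogen member. In the methyl member, at the transition state of the methyl member, C8-O9 is further along than C1-O7, and at the transition state of the methyl member, C1-O7 and C8-O7 are about equally far along. For the remaining quantities the calculation finds that the two members are about the same in the mean share of their change in bond order that the four forming and breaking bonds have made, the share of its change in bond order that C8-O7 has made, the share of its change in bond order that C8-O9 has made, the share of its change in bond order that C1-O7 has made and the synchronicity, all at the transition state. On the position of the saddle point between the two sides, the transition state is central in both members. Where does each step come out in energy? The calculation finds that the reaction energy in electronic energy at B3LYP-D3/TZVP in the gas phase (between the molecules of the two sides, each as the data set optimised it on its own) for the methyl member, -0.7 kcal/mol, is higher than that for the hydrogen member, -2.9 kcal/mol.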